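Bonds to track, from `c1(ccc(cc1)F)CC1(CC[N:7](CCC#Cc2ccc(N)cc2)CC1)O.C[CH2:6][Br:5]>>C[CH2:6][N@+:7]1(CCC#Cc2ccc(N)cc2)CC[C@@](O)(Cc2ccc(F)cc2)CC1.[Br-:5]`: N7-C6 forms and C6-Br5 breaks. The drawing shows an SN2 attack on an alkyl halide by a tertiary amine.

Reading the drawing: N7 is the ring nitrogen of the substrate, bonded to three carbons, one of them the first carbon of the chain that carries the alkyne. C6 is the methylene carbon of the bromoethane and bears Br5. In the product N7 is bonded to four carbons and has a positive formal charge, C6 is part of an ethyl group on N7, and Br5 appears as bromide. The amino group on the benzene ring, the alkyne, the hydroxyl group and the fluorine stand unchanged on both sides.

So there is one saddle point to think about, and several correct ways to quote it. How high is the barrier of this step? Which kind of energy stands behind that height? From which zero is it counted, and how far apart do the answers lie? Note to self: always keep the kind of energy and the zero beside a number.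

For the convention, energies are gas-phase electronic energy, counted from the separated molecules, unless said otherwise. The origin of both geometries and energies is OrbMol v2, a neural network potential. The calculation returns a 24.0 kcal/mol barrier, in electronic energy, above the separate molecules. The barrier rests on one initial conformer.

Now the kind of energy. In the treatment of low modes after Grimme, each vibration's entropy lies between that of a harmonic oscillator and that of a free rotor, the softer the vibration the closer to the rotor, while zero-point energy and enthalpy stay harmonic. In free energy, this saddle point carries a 38.5 kcal/mol barrier, in free energy (298 K and 1 atm, low modes after Grimme), above the separated molecules. Put as a shift, on the scale of free energy, the barrier from the isolated molecules stands 14.5 kcal/mol higher than in electronic energy.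

Now the zero. Two partners allow two zeros for the count. Back in electronic energy, the second zero gives a 27.7 kcal/mol barrier, in electronic energy, above the complex of both partners. Counting from the complex of both partners instead of the separated molecules adds 3.7 kcal/mol to the electronic barrier. In free energy, the second zero gives a 30.6 kcal/mol barrier, in free energy, above the complex of the two partners. The potential approximates ωB97M-V in def2-TZVPD.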